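What bonds change in the step `CC(C)/[CH:5]=[S+:9]/[O-:7].COC[C:1]#[C:4]C>>COC[C:1]1=[C:4](C)[C@@H:5](C(C)C)[S:9][O:7]1`, what does its transition state look like, and how high is its barrier?

The ring in which the bonds change holds five atoms: C5, S9, O7, C1 and C4. The step drawn here, read from left to right, is a 1,3-dipolar cycloaddition of a sulfine (a thiocarbonyl oxide) to an alkyne. This sulfine has two forms, and this step starts from the one with the larger group on carbon across from the oxygen; its barrier and reaction energy count from that form alone. Partner A is `CC(C)/[CH:5]=[S+:9]/[O-:7]`, which bears C5, O7 and S9, and partner B is `C[C:4]#[C:1]COC`, which bears C1 and C4.

In partner A, C5 carries a hydrogen and the isopropyl group and is doubly bonded to S9. S9 bears the formal positive charge and is joined to O7, which bears the formal negative charge. In partner B, a triple bond joins C4, which carries the methyl group, to C1, which carries the methoxymethyl group.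

Two bonds form: C5-C4 and O7-C1. C5-S9 drops to a single bond, and C4-C1 goes from a triple to a double bond. In the product both formal charges are gone, and S9 stands in the ring between C5 and O7. C5 keeps its hydrogen and its isopropyl group and has become a stereocentre.

How many stages does the path have? The path runs in one stage. What separates the reacting atoms at the saddle point? The optimised structure has lengths of 2.23 Å for C5-C4 and 2.17 Å for O7-C1 at the transition state. The product has a C5-C4 distance of 1.52 Å at the product end of the path and an O7-C1 distance of 1.37 Å. Motion across the saddle point appears as a single imaginary frequency of 396i cm-1.

The bond orders are of Wiberg's kind, in the IAO basis and the charges are IAO charges, at B3LYP-D3(BJ)/def2-SVP. How far has each new bond come? C5-C4 has covered 34% of the way to its product bond order at the transition state, and O7-C1 has covered 26% of the way to its product bond order. On average the two forming bonds stand at 30% of their change in bond order, and the saddle point is early. Among the bonds already drawn in the partners, the same structure carries a C5-S9 bond order of 1.34 at the transition state, a C4-C1 bond order of 2.41 and an S9-O7 bond order of 1.14.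

What does it cost to bend each partner into this shape? Unless something else is named, barriers are counted from the separated molecules and given in electronic energy, in the gas phase, at ωB97M-V/def2-TZVP//B3LYP-D3(BJ)/def2-SVP. The electronic distortion energy of partner A at B3LYP-D3(BJ)/def2-SVP in the gas phase, 12.4 kcal/mol, and that of partner B, 11.9 kcal/mol, are about the same. Set against this cost stands an electronic interaction energy of -13.4 kcal/mol between the two distorted partners at the transition state at B3LYP-D3(BJ)/def2-SVP in the gas phase.

How high is the barrier? The calculation puts the climb at a barrier that comes to 11.0 kcal/mol in electronic energy above the separated molecules at B3LYP-D3(BJ)/def2-SVP in the gas phase. The same saddle point comes out with a barrier that comes to 21.6 kcal/mol in electronic energy above the separated molecules at ωB97M-V/def2-TZVP//B3LYP-D3(BJ)/def2-SVP in the gas phase.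

Where does the step end? It closes with a -52.2 kcal/mol reaction energy in electronic energy between the separate, relaxed molecules of the two sides at ωB97M-V/def2-TZVP//B3LYP-D3(BJ)/def2-SVP in the gas phase.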